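`[H]/N=C(\C)[CH:1](C)[N+:2]#[C-:9]>>[H]/N=C(\C)[CH:1](C)[C:9]#[N:2]`

Of the bond from the methine carbon to the isocyanide nitrogen and the bond from that methine carbon to the terminal isocyanide carbon, which has come furthest at the transition state?

The molecule as drawn is a short chain. An imine carbon bears a methyl group and an imine nitrogen with one hydrogen, and it is joined to a methine carbon. That methine carbon holds a second methyl group and an isocyanide group, attached through nitrogen. In the product the same two atoms of that group are attached through carbon, as a cyano group. C1-N2 breaks and C1-C9 forms.

Reactant end of the path, transition state, product end: in that order, the Wiberg orders (IAO basis, at B3LYP-D3(BJ)/def2-SVP) of the bonds that change: C1-C9 0.03, 0.51, 1.04; C1-N2 0.98, 0.37, 0.03.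

C1 is the methine carbon next to the imine group, N2 the isocyanide nitrogen and C9 the terminal carbon of that group; of the bonds that form or break, C1-N2, which breaks, has come furthest at the transition state, 64% of its change in bond order, and C1-C9, which forms, least, 48%.

Over the bonds that form or break (C1-C9 and C1-N2) the synchronicity at the transition state comes to 0.86; at 1 all of them would have gone through the same share of their change in bond order.

C1-N2 makes up 64% of the stretching of the two forming and breaking bonds in the transition state's imaginary mode (503i cm-1): the largest share.

In e, and once more in the order reactant end of the path, transition state, product end, the labelled atoms bear these IAO charges, at B3LYP-D3(BJ)/def2-SVP: C9 -0.10, -0.09, 0.12; C1 -0.02, 0.01, -0.14; N2 -0.12, -0.23, -0.24.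

N2 is drawn with a formal positive charge in the isocyanide group and with none in the cyano group, where it is the terminal atom. In the calculation, on the way to the transition state N2 has become more negative by 0.11 e: the largest such shift among the labelled atoms.

Most of the shift in charge on the labelled atoms comes after the transition state.

For the passage of the two-atom group from its nitrogen end to its carbon end at the methine carbon, the calculation gives a barrier of 40.0 kcal/mol in electronic energy above the minimum at the reactant end of the path at ωB97M-V/def2-TZVP//B3LYP-D3(BJ)/def2-SVP in the gas phase.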